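`C/[CH:7]=[N+:9](/C)[O-:4].CCOC[C:1]#[CH:2]>>CCOC[C:1]1=[CH:2][C@@H:7](C)[N:9](C)[O:4]1`

`C/[CH:7]=[N+:9](/C)[O-:4].FC(F)(F)OC[C:1]#[CH:2]>>C[C@H:7]1[N:9](C)[O:4][C:1](COC(F)(F)F)=[CH:2]1`

The pair shown is made of two reactions of a single class: from left to right as drawn, a 1,3-dipolar cycloaddition of a nitrone to an alkyne each time.

The ethoxy member and the trifluoromethoxy member start from the same nitrone, `C/[CH:7]=[N+:9](/C)[O-:4]`, in which C7 is double-bonded to N9, N9 carries a positive formal charge and O4 a negative one. Beside it on the left-hand side stands a terminal alkyne with a triple bond between C1 and C2: `CCOC[C:1]#[CH:2]` in the ethoxy member and `FC(F)(F)OC[C:1]#[CH:2]` in the trifluoromethoxy member. The right-hand side of each reaction is a single molecule, `CCOC[C:1]1=[CH:2][C@@H:7](C)[N:9](C)[O:4]1` for the ethoxy member and `C[C@H:7]1[N:9](C)[O:4][C:1](COC(F)(F)F)=[CH:2]1` for the trifluoromethoxy member, with a ring of five atoms running O4, C1, C2, C7, N9. This ring holds two bonds that the left-hand side lacks, C7-C2 and O4-C1. C7-N9 drops to a single bond, C2-C1 is a double bond on the right-hand side, and the formal charges on N9 and O4 are gone. No pair of labelled atoms bonded on the left-hand side stands unbonded on the right-hand side. The one group changed is the ethoxy group of the ethoxy member, which is a trifluoromethoxy group in the trifluoromethoxy member. On both sides of each reaction, its oxygen is bonded to the methylene carbon attached to C1, so the group stands on no atom whose bonds change and next to none, with that carbon between it and C1.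

A difference of 1.0 kcal/mol or less is too close to call; above that, the lower reaction energy is the more negative or less positive one; the structures of reactants and products were optimised once, at B3LYP-D3(BJ)/def2-SVP, and both levels use them; neither the kind of energy nor the medium changes: each number is an electronic reaction energy in the gas phase; both reaction energies are defined alike: the difference between the separate, relaxed molecules of the two sides, with the left-hand side subtracted.

Taken at B3LYP-D3(BJ)/def2-SVP, the reaction energy is -49.5 kcal/mol in the ethoxy member's case and -51.0 kcal/mol in the trifluoromethoxy member's; the two differ by 1.5 kcal/mol, with the trifluoromethoxy member the lower.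

For the reaction energy at ωB97M-V/def2-TZVP the calculation returns -49.5 kcal/mol for the ethoxy member and -51.5 kcal/mol for the trifluoromethoxy member; the two differ by 2.0 kcal/mol, with the trifluoromethoxy member the lower.

The difference, the trifluoromethoxy member's reaction energy less the ethoxy member's, is what a formal exchange would cost or give: the trifluoromethoxy member's reaction forwards together with the ethoxy member's backwards.

Putting ωB97M-V/def2-TZVP in place of B3LYP-D3(BJ)/def2-SVP shifts the ethoxy member's reaction energy by 0.0 kcal/mol and the trifluoromethoxy member's by -0.5 kcal/mol: the difference goes from -1.5 kcal/mol to -2.0 kcal/mol, a change of 0.5 kcal/mol.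

The count for this class covers 293 pairs built from 297 reactions: a reaction energy shifts by 0.9 kcal/mol in the median, a difference by 0.7 kcal/mol (sizes only); eight in ten differences change by 1.9 kcal/mol at most; ranking is possible at B3LYP-D3(BJ)/def2-SVP for 188 pairs: at ωB97M-V/def2-TZVP the ranking comes out the same in 174, opposite in none, too close to call in 14; that count includes this pair.

For a pair of the class that was not counted, the difference at ωB97M-V/def2-TZVP can be put equal to the one at B3LYP-D3(BJ)/def2-SVP, a rule that is off by 1.9 kcal/mol or less eight times out of ten; the lower member stays the lower in 174 of 188 pairs that can be ranked; one reaction energy alone shifts by 0.9 kcal/mol in the median, more than the 0.7 kcal/mol of a difference but short of double; the accuracy of either level is not what these counts test.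

This pair's own difference changes by 0.5 kcal/mol between the two settings, within the rule's 1.9 kcal/mol; and the trifluoromethoxy member keeps the lower reaction energy from B3LYP-D3(BJ)/def2-SVP to ωB97M-V/def2-TZVP.

How often such an estimate holds was counted on some computed cases of the class; for further cases it may hold less often.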